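What the forecaster could see was the drawing of the two structures and which bonds change; what it could not see was any number from the calculation. Here is the step as drawn: `C[C:3]#[C:1][C@@H:6](c1ccoc1)[O:8][CH:2]=[CH2:7]>>C[C:3]([CH2:7][CH:2]=[O:8])=[C:1]=[CH:6]c1ccoc1`. The step drawn here, read from left to right, is a propargyl Claisen-type [3,3]-sigmatropic rearrangement to an allene. In the computed transition state, the group on the carbon losing its bond to oxygen is pseudo-axial: seen along the breaking bond, it lies nearer than that carbon's hydrogen to the carbon beyond the oxygen; the pseudo-equatorial arrangement was not computed, so this barrier is that of the pseudo-axial arrangement alone and is not shown to be the reaction's lowest.

Start with the drawing. C6 carries the furan ring and is tied through O8 to the vinyl carbons C2 and C7. C3 is the alkyne carbon that bears the methyl group. O8-C6 breaks and C7-C3 forms, joining the end of the vinyl group to the end of the alkyne. Meanwhile C2-O8 rises to a double bond, C7-C2 drops to a single bond, C6-C1 rises to a double bond and C1-C3 drops to a double bond. The reacting atoms C3, C1, C6, O8, C2 and C7 form a ring of six atoms at the transition state.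

The forecaster reasoned that the furan ring on C6 would spread out the partial positive charge on that carbon as the carbon-oxygen bond stretched. It reasoned that the breaking bond should therefore run ahead and that the forming bond should trail somewhat. The forecaster thought that the methyl group on C3 would add a little length to the forming bond. For the lengths, the forecaster expected a long forming bond and a stretched breaking bond. The forecaster judged that the energy released should pull the transition state toward the reactant side. The need to rehybridize the alkyne would keep it from being very early. The forecaster expected a barrier in the ordinary range for six-atom rearrangements of this sort, brought down slightly by the furan ring at the breaking end. The forecaster concluded that both partial bonds would sit between their reactant and product values and that the transition state would be central.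

Now to the calculation, beginning with how hard the step is. Barriers are counted from the minimum at the reactant end of the path; unless something else is named they are given in electronic energy with zero-point energy, in the gas phase, at M06-2X/def2-TZVP//B3LYP-D3(BJ)/def2-SVP. The calculation gives a barrier of 30.0 kcal/mol in electronic energy with zero-point energy above the minimum at the reactant end of the path at M06-2X/def2-TZVP//B3LYP-D3(BJ)/def2-SVP in the gas phase. The blind forecast of 26.5 kcal/mol for the barrier in electronic energy with zero-point energy above the minimum at the reactant end of the path at M06-2X/def2-TZVP//B3LYP-D3(BJ)/def2-SVP in the gas phase came out 3.5 kcal/mol too low. Across the step as a whole it arrives at a -20.3 kcal/mol reaction energy in electronic energy with zero-point energy between the minima at the two ends of the path at M06-2X/def2-TZVP//B3LYP-D3(BJ)/def2-SVP in the gas phase.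

Next comes the geometry, taking the carbon-oxygen bond to begin with. The starting material has O8-C6 at 1.43 Å at the reactant end of the path. The optimised saddle point then has O8-C6 at 1.96 Å at the transition state. The forecast of 1.98 Å for O8-C6 came out 0.02 Å too long, which counts as a hit.

On the carbon-carbon side, the finished product has C7-C3 at 1.52 Å at the product end of the path. The saddle point has C7-C3 at 2.45 Å at the transition state. The forecast of 2.25 Å for C7-C3 came out 0.20 Å too short.

Lengths tell a chemist only so much, and bond orders give a second view of the same structure. The bond orders are of Wiberg's kind, in the IAO basis and the charges are IAO charges, at B3LYP-D3(BJ)/def2-SVP. The saddle point carries a bond order of 0.39 for O8-C6 at the transition state and a bond order of 0.22 for C7-C3. Around the vinyl unit it shows a bond order of 1.38 for C2-O8 and a bond order of 1.56 for C7-C2. On the alkyne side it shows a bond order of 1.32 for C6-C1 and a bond order of 2.47 for C1-C3.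

How far has each of the two main bonds come? O8-C6 has made 58% of its change in bond order, and C7-C3 has made 22% of its change in bond order. At the transition state, O8-C6 is further along than C7-C3, and along the path O8-C6 changes before C7-C3. Along the path the bonds change in one stage, with a synchronicity of 0.55 at the transition state. The two forming and breaking bonds have made 40% of their change in bond order on average at the transition state. The blind forecast that the transition state would be central holds: this is a central transition state.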